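Bonds to track in `CC[C@@]1(C(=O)OC)C[C@@:6]2(C)[N:4]=[N:1][C@@H:2]1[N:9]=[N:5]2>>CC[C@@]1(C(=O)OC)C[C:6](C)=[N:4][N:1]=[CH:2]1.[N:9]#[N:5]`: C6-N5 and N9-C2 break, and N5 and N9 leave the molecule as dinitrogen, with N5-N9 going from a double to a triple bond. Now the reactant. It is a single neutral molecule in which C2 and C6 are linked in three ways. One link is the N1-N4 double bond, with N1 on C2 and N4 on C6. The second is the N5-N9 double bond, with N9 on C2 and N5 on C6. The third is a two-carbon path made of a methylene group and a quaternary ring carbon. C6 carries a methyl group and has the methylene group next to it. C2 carries one hydrogen and sits next to the quaternary carbon, which holds an ethyl group and a methyl ester. The reactant has no formal charges anywhere, and neither do the two products. The organic product is one six-membered ring. In it, C6-N4 rises to a double bond at the methyl-bearing carbon, C2-N1 rises to a double bond at the carbon with the hydrogen, and N1-N4 drops to a single bond.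

A card (the numbers of one class's reactions, counted together) of this reaction's class rests on 49 reactions that we have computed ourselves; each is, as drawn, a retro-Diels-Alder loss of dinitrogen from the bridged adduct of an azine and an alkene or allene; they all start from the adduct of 3-methyl-1,2,4,5-tetrazine, pyridazine or a 1,2,4-triazine, and a monosubstituted alkene, an (E)-1,2-disubstituted alkene, a 1,1-disubstituted or trisubstituted alkene, or a cyclopropene; each holds 14 to 17 non-hydrogen atoms in all. The setting: electronic energy, ωB97M-V/def2-TZVP//B3LYP-D3(BJ)/def2-SVP, the gas phase; a barrier is measured from the minimum at the reactant end of the path. 11.2 kcal/mol is the card's median barrier, and 9.3 kcal/mol to 12.3 kcal/mol holds eight of ten of its barriers. The card's test on itself: each member is left out in turn and given the median of the others; the mean absolute error is 1.3 kcal/mol, and 88% of the estimates lie within two kcal/mol. Estimated from the other members alone, this reaction's barrier is 10.9 kcal/mol. This reaction's barrier from the calculation itself is 12.2 kcal/mol. That lies at the upper edge of the span of the card's middle eight tenths, within 0.1 kcal/mol of that end. The estimate came out 1.3 kcal/mol too low, a miss about as large as the card's mean error of 1.3 kcal/mol. The card tells the two breaking bonds by their length: in each of its reactions the shorter one and the longer one; at the saddle point, the shorter breaking bond (N9-C2 here): between 1.77 Å and 1.82 Å in eight of ten of the card's reactions, 1.80 Å by the card's estimate, 1.80 Å in the calculation; the longer breaking bond (C6-N5 here): between 1.81 Å and 1.86 Å in eight of ten of the card's reactions, 1.83 Å by the card's estimate, 1.83 Å in the calculation.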